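The bonds to make in `C[C:9]#[N+:1][CH2-:5].CC/[CH:7]=[CH:3]/C=O>>CC[C@H:7]1[CH2:5][N:1]=[C:9](C)[C@@H:3]1C=O` are C9-C3 and C5-C7, and C3-C7 drops to a single bond. As drawn, from left to right, this step is a 1,3-dipolar cycloaddition of a nitrile ylide to an alkene.

What does the first molecule bring? `C[C:9]#[N+:1][CH2-:5]` is a chain of four heavy atoms: a methyl group on C9, a triple bond joining C9 to N1, and a single bond joining N1 to C5. N1 bears a formal positive charge. C5, a methylene end, bears a formal negative charge. C5 and C9 are the two ends that react, with N1 between them.

What does the second molecule bring? In `CC/[CH:7]=[CH:3]/C=O`, C3 and C7 are joined by a double bond, drawn trans. C7 bears an ethyl group and one hydrogen. C3 bears a formyl group and one hydrogen.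

Which atom meets which? C5, the methylene end, bonds to C7, the carbon with the ethyl group. C9, the carbon with the methyl group, bonds to C3, the carbon with the formyl group.

Does any bond have to break outright? As drawn, none does: both molecules stay whole, and all their atoms appear in the product.

What is new in the product? `CC[C@H:7]1[CH2:5][N:1]=[C:9](C)[C@@H:3]1C=O` holds a five-membered ring of C3, C7, C5, N1 and C9, closed by the two new bonds. C9 keeps its methyl group and has a double bond to N1, which carries no formal charge. C3 and C7 are now stereocentres, each with one hydrogen and with its formyl or ethyl group. C5 is now a ring methylene group, formally neutral.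

Counted from the complex of the two partners: electronic energies, gas phase, geometries from B3LYP-D3(BJ)/def2-SVP throughout. The two molecules first bind to a complex that lies 3.3 kcal/mol below them at M06-2X/def2-TZVP; from the separated molecules the saddle point stands at 0.9 kcal/mol: the barriers here count from the complex, where the climb starts.

Between M06-2X/def2-TZVP and ωB97M-V/def2-TZVP this step's barrier moves by +1.0 kcal/mol: from 4.2 kcal/mol to 5.2 kcal/mol. Its class, 193 steps computed alike, has a median of 0.0 kcal/mol for that change, with eight of ten from -0.3 kcal/mol to +0.5 kcal/mol: this step lies over the upper end of that span. A small median move, 0.0 kcal/mol: what counts on a next step of this class computed alike is the allowance, 0.5 kcal/mol around the barrier at M06-2X/def2-TZVP with the median added: it held in eight of ten or more of these steps. This step's own sum, 4.2 kcal/mol, misses its barrier at ωB97M-V/def2-TZVP by 1.0 kcal/mol: more than the allowance; with nothing added the two barriers lie 1.0 kcal/mol apart; this step is one of the 193 steps counted.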